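At the reactant end of the path, before any bond has started to change, the one molecule present is the beta-lactone `CCC[C@@H:6]1[CH2:7][O:4][C:3]1=O`, and the step as drawn is `CCC[C@@H:6]1[CH2:7][O:4][C:3]1=O>>CCC[CH:6]=[C:3]=O.[CH2:7]=[O:4]`. As drawn, from left to right, this step is a [2+2] cycloreversion of a beta-lactone to a ketene and a carbonyl compound.

The beta-lactone holds one ring, and that ring has four members. Going round it from the carbonyl carbon, the atoms are C3, C6, C7 and O4. C3 is joined to C6 and to O4, C6 is joined to C7, and C7 is joined to O4. C3 also carries the carbonyl oxygen, which lies outside the ring and bears no label, so C3 and O4 belong to the ester group. C7 is a methylene carbon: its two hydrogens are its sole substituents. C6 bears one hydrogen and an unbranched propyl group, and it is the one stereocentre of the molecule. The propyl group is thus the only substituent on the ring, and it stands on the carbon next to the carbonyl carbon.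

Two bonds of the ring break, and they lie opposite each other: C6-C7 breaks and O4-C3 breaks. These two bonds share no atom, so each of the four ring atoms belongs to exactly one of them. The two remaining ring bonds stay in place and change in order. C6-C3 rises to a double bond, and C7-O4 rises to a double bond. The step forms no bond between atoms that were apart in the reactant, and no hydrogen moves.

One molecule thus gives two. C6 and C3 leave as the ketene `CCC[CH:6]=[C:3]=O`, with the carbonyl oxygen still on C3 and with the propyl group and the hydrogen still on C6. C6 now has three neighbours, and the stereocentre is gone. C7 and O4 leave as formaldehyde, `[CH2:7]=[O:4]`, the carbonyl compound of the step, in which C7 keeps its two hydrogens.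

A bond's progress is the share made of its change in Wiberg bond order from end to end of the path; the energies, electronic, in the gas phase, at B3LYP-D3(BJ)/def2-SVP, count from the minimum at the reactant end of the path. The barrier comes to 56.4 kcal/mol, the reaction energy to +31.4 kcal/mol. The saddle point in numbers: C6-C7 2.27 Å (bond order 0.34) and O4-C3 1.84 Å (bond order 0.39). The 143 steps of its class, computed alike, have a median of 62% for how far the two breaking bonds have come at the saddle point, and eight of ten lie between 55% and 68%; here it is 65% on the mean: this step lies inside that span. Of these steps the half with a reaction energy of +25.4 kcal/mol or under has its saddle points at a median of 57%, the other half at 65%: in this class the bonds have come less far at the saddle points of the less uphill steps; this step is of the more uphill half. Three classes computed alike, in the order of their median reaction energies, each with that median and with the median of how far the bonds have come at its saddle points: 258 steps of the kind a 1,3-dipolar cycloaddition of an azomethine ylide to an alkene: -43.0 kcal/mol, 27%; 342 steps of the kind a [2+2] cycloaddition of a ketene with a carbonyl compound to a beta-lactone: -30.7 kcal/mol, 34%; this step's own class, 143 steps: +25.4 kcal/mol, 62%. In this step's class the bonds have come within 7 points of the class's median in eight of ten or more of the steps: so much to allow for on a next step of the class; less far the less uphill that next step is.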